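`C[c:9]1[n:5][n:1][cH:6][n:7][n:10]1.CN(C)/[CH:8]=[CH:11]/C=O`

We start at the board with the two molecules as drawn. The six-membered ring holds four nitrogens and two carbons: C9 carries a methyl group and is bonded to N5 and N10, while C6 carries only a hydrogen and is bonded to N1 and N7. C9 and C6 stand opposite each other in the ring. On the alkene, C8 carries the dimethylamino group and C11 carries the aldehyde group. The step we want to follow is `C[c:9]1[n:5][n:1][cH:6][n:7][n:10]1.CN(C)/[CH:8]=[CH:11]/C=O>>CN(C)[C@@H:8]1[C@:9]2(C)[N:5]=[N:1][C@@H:6]([N:7]=[N:10]2)[C@H:11]1C=O`. The step drawn here, read from left to right, is a Diels-Alder reaction of an azine with an alkene. The drawing asks for two new bonds, C9-C8 and C6-C11. N5-N1 and N10-N7 each rise to a double bond, and C8-C11 drops to a single bond.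

From the structures alone, what should we anticipate? The forecaster reasoned that the amino group on C8 and the aldehyde on C11 would polarize the alkene by push and pull. The forecaster argued that this polarization would ease the climb. The forecaster reasoned that the two new sigma bonds should outweigh what the ring gives up, and it expected a clear release of energy. The forecaster thought that the price of the bicyclic adduct and the lost amine conjugation would temper that release.

So two questions stand on the board: how high is the saddle point, and where does the product lie? One saddle point can carry several numbers, and we go through them in turn. For what comes, the level is ωB97M-V/def2-TZVP//B3LYP-D3(BJ)/def2-SVP in the gas phase and the energies are given in electronic energy, unless something else is named; a barrier is counted from the separated molecules. The calculation gives a barrier in electronic energy above the separated molecules at ωB97M-V/def2-TZVP//B3LYP-D3(BJ)/def2-SVP in the gas phase that comes to 18.0 kcal/mol. The blind forecast of 12.0 kcal/mol for the barrier in electronic energy above the separated molecules at ωB97M-V/def2-TZVP//B3LYP-D3(BJ)/def2-SVP in the gas phase came out 6.0 kcal/mol too low.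

Now the starting point of the count. Two partners can be counted from far apart or from the complex that they form. Starting from that complex, we have a barrier in electronic energy above the complex of the two partners at ωB97M-V/def2-TZVP//B3LYP-D3(BJ)/def2-SVP in the gas phase that comes to 25.7 kcal/mol. We can put the same question to the method that made the geometries. For the gap between the two zeros, counted from the complex of the two partners the barrier in electronic energy at B3LYP-D3(BJ)/def2-SVP in the gas phase is 9.4 kcal/mol higher than counted from the separated molecules. Keep basis-set superposition in mind: with a double-zeta basis, partners that sit close use each other's basis functions, so the complex and the saddle point both come out a few kcal/mol too low relative to the separated molecules.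

Next we leave the structures alone and change the method. Keeping the structures of the saddle point and of the minima on both sides as B3LYP-D3(BJ)/def2-SVP gave them, the barrier in electronic energy above the separated molecules in the gas phase is 13.6 kcal/mol at B3LYP-D3(BJ)/def2-SVP, 14.3 kcal/mol at M06-2X/6-31G(d), 17.8 kcal/mol at M06-2X/def2-TZVP, 16.0 kcal/mol at ωB97X-D/def2-SVP and 18.0 kcal/mol at ωB97M-V/def2-TZVP. Now we take the methods one at a time. In electronic energy in the gas phase, the change from B3LYP-D3(BJ)/def2-SVP to M06-2X/6-31G(d)//B3LYP-D3(BJ)/def2-SVP moves the barrier, counted from the separated molecules, by 0.7 kcal/mol, which counts as about the same. Next, in electronic energy in the gas phase, the change from B3LYP-D3(BJ)/def2-SVP to M06-2X/def2-TZVP//B3LYP-D3(BJ)/def2-SVP raises the barrier, counted from the separated molecules, by 4.2 kcal/mol. Then, in electronic energy in the gas phase, the change from B3LYP-D3(BJ)/def2-SVP to ωB97X-D/def2-SVP//B3LYP-D3(BJ)/def2-SVP raises the barrier, counted from the separated molecules, by 2.4 kcal/mol.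

The surrounding medium comes at the end of this list. Going from the gas phase to a conductor-like polarizable continuum model of acetonitrile at B3LYP-D3(BJ)/def2-SVP, in electronic energy, lowers the barrier, counted from the separated molecules, by 2.2 kcal/mol. Alongside it, going from the gas phase to the SMD (solvation model based on density) continuum model of acetonitrile at B3LYP-D3(BJ)/def2-SVP, in electronic energy, lowers the barrier, counted from the separated molecules, by 1.5 kcal/mol. Turning to toluene, going from the gas phase to a conductor-like polarizable continuum model of toluene at B3LYP-D3(BJ)/def2-SVP, in electronic energy, moves the barrier, counted from the separated molecules, by 1.0 kcal/mol, which counts as about the same. Alongside that, going from the gas phase to the SMD (solvation model based on density) continuum model of toluene at B3LYP-D3(BJ)/def2-SVP, in electronic energy, raises the barrier, counted from the separated molecules, by 2.0 kcal/mol.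

Where does the step lead? The step has a -8.4 kcal/mol reaction energy in electronic energy between the separate, relaxed molecules of the two sides at ωB97M-V/def2-TZVP//B3LYP-D3(BJ)/def2-SVP in the gas phase. The blind forecast of -29.0 kcal/mol for the reaction energy in electronic energy between the separate, relaxed molecules of the two sides at ωB97M-V/def2-TZVP//B3LYP-D3(BJ)/def2-SVP in the gas phase came out 20.6 kcal/mol too low. We also note a 7.9 kcal/mol reaction energy in electronic energy between the minima at the two ends of the path at B3LYP-D3(BJ)/def2-SVP in the gas phase. The path has a 0.5 kcal/mol reaction energy in electronic energy between the minima at the two ends of the path at ωB97M-V/def2-TZVP//B3LYP-D3(BJ)/def2-SVP in the gas phase.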